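`OC[c:3]1nc[cH:7][n:8][n:4]1.CC(C)(OC(F)(F)F)[C:5]#[CH:6]`

Two bonds have to be made, C3-C5 and C7-C6, and two have to be broken, C3-N4 and N8-C7, in this step: `OC[c:3]1nc[cH:7][n:8][n:4]1.CC(C)(OC(F)(F)F)[C:5]#[CH:6]>>CC(C)(OC(F)(F)F)[c:5]1[c:3](CO)nc[cH:7][cH:6]1.[N:8]#[N:4]`. The step drawn here, read from left to right, is a Diels-Alder reaction of a triazine or pyridazine with an alkyne in which dinitrogen leaves in the same kinetic step. From the saddle point the path followed at this level leads down to the aromatic ring and dinitrogen and passes the bicyclic adduct's geometry without stopping at a minimum.

What do you have on the left? One partner is `OC[c:3]1nc[cH:7][n:8][n:4]1`, a triazine with six ring atoms, three of them nitrogen. Start at C3 and walk round: you meet an unlabelled nitrogen, an unlabelled ring carbon with its hydrogen, then C7, N8 and N4, and N4 is bonded back to C3. You will see that the two labelled nitrogens are neighbours in the ring. C3 carries a hydroxymethyl group, and C7 carries a hydrogen. The other partner is `[CH:6]#[C:5]C(C)(C)OC(F)(F)F`, an alkyne with its triple bond between C5 and C6. C6 is the terminal carbon and carries a hydrogen. And what sits on C5? A carbon with two methyl groups and an oxygen, and that oxygen bears a trifluoromethyl group.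

What do you find on the right? The ring product is `CC(C)(OC(F)(F)F)[c:5]1[cH:6][cH:7]cn[c:3]1CO`, a pyridine with six ring atoms, one of them nitrogen. Its ring holds C5 and C6 where the triazine held N4 and N8, and C5 and C3 are now neighbours. The second product is `[N:8]#[N:4]`, dinitrogen, made of N4 and N8 with a triple bond between them.

The energies are electronic, in the gas phase; by reaction energy is meant the difference between the separate, relaxed molecules of the two sides; both levels are run on one set of geometries, from B3LYP-D3(BJ)/def2-SVP. At M06-2X/def2-TZVP this step's reaction energy is -98.8 kcal/mol; at ωB97M-V/def2-TZVP it is -100.0 kcal/mol; that is a shift of -1.2 kcal/mol. Among the 156 steps counted for this class, the median shift is -1.3 kcal/mol, with eight of ten between -2.0 kcal/mol and -0.8 kcal/mol; this step is among those counted and lies inside that span. On a further step of the class, take 1.3 kcal/mol off its reaction energy at M06-2X/def2-TZVP to estimate the one at ωB97M-V/def2-TZVP; the margin is 0.7 kcal/mol, as far as that span reaches from the median; such a margin covers the move from one level to the other and says nothing of the error left at the second. On this step: -98.8 kcal/mol less 1.3 kcal/mol gives -100.1 kcal/mol; the value computed at ωB97M-V/def2-TZVP is -100.0 kcal/mol, a gap of 0.1 kcal/mol, inside the margin.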